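`COC(=O)[C:1](/[CH:6]=[N:9]/C1CCC1)=[N+:5]=[N-:7]`

Notes to self, groups on the reacting atoms: C1 carries the methyl ester, C6 carries one hydrogen, N9 carries the cyclobutyl group, and the reaction as drawn is `COC(=O)[C:1](/[CH:6]=[N:9]/C1CCC1)=[N+:5]=[N-:7]>>COC(=O)[c:1]1[cH:6][n:9](C2CCC2)[n:7][n:5]1`. The step drawn here, read from left to right, is a ring closure of an alpha-diazoimine to a 1,2,3-triazole.

Reactant and product are isomers. In the reactant, C1 is bonded to the ester carbon, to C6 and to N5. N5 is the middle atom of the diazo unit, drawn with the plus charge, and N7 is its terminal atom, drawn with the minus charge. C6 is the imine carbon, double-bonded to N9. The new bond is N9-N7, which joins the imine nitrogen to the terminal diazo nitrogen. The product is a five-membered ring of C1, C6, N9, N7 and N5, with three nitrogens in a row. In the drawn product, C6-C1 gains double-bond character, and N9-C6 and C1-N5 drop to single bonds. The product is drawn with no formal charges on N5 and N7.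

The level is B3LYP-D3(BJ)/def2-SVP throughout, and the kind of energy is electronic; no structure was relaxed in a solvent model: each such model acts on the gas-phase geometries as they are; barriers are heights above the reactant at its lowest located minimum. This step's barrier is 7.2 kcal/mol in a conductor-like polarizable continuum model of acetonitrile and 6.7 kcal/mol in the SMD (solvation model based on density) continuum model of acetonitrile: the change of model shifts the barrier by -0.5 kcal/mol. Taking the 92 counted steps of the class together, the shifts centre on a median of -0.6 kcal/mol, with eight of ten inside -0.7 kcal/mol to -0.4 kcal/mol; this step is one of the counted; it lies within that span. When a further step of the class is taken up, its barrier in the conductor-like model of acetonitrile less 0.6 kcal/mol stands for the one in the SMD model of acetonitrile; the margin on that is 0.2 kcal/mol, the span's greatest distance from the median; that margin is on the change of model alone. On the present step 7.2 kcal/mol less 0.6 kcal/mol comes out at 6.6 kcal/mol; the barrier computed in the SMD model of acetonitrile is 6.7 kcal/mol, so that 0.1 kcal/mol lies between the two, inside the margin; with nothing taken off the gap would be 0.5 kcal/mol.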